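The reactant `C[C:2](=[O:8])C(N)[CH2:1][OH:6]` carries three functional groups on a short carbon chain. C2 is a ketone carbon, bonded to a methyl group and doubly bonded to O8. C1 is a carbinol carbon that bears the hydrogen H1 and the hydroxyl oxygen O6, which in turn bears H6. Between C1 and C2 stands one carbon with an amino group. The product `C[CH:2]([OH:8])C(N)[CH:1]=[O:6]` has the functions exchanged: C1 has become an aldehyde carbon and C2 carries a hydroxyl group. Reading the two structures against each other gives the list of changes. C1-H1 breaks and C2-H1 forms, so H1 passes from carbon to carbon. O6-H6 breaks and O8-H6 forms, so H6 passes from oxygen to oxygen. C1-O6 rises to a double bond, and C2-O8 drops to a single bond. The reacting atoms form a ring of six atoms at the transition state.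

What would one expect from the structures alone? The forecaster reasoned that the two hydrogens differ in character. It thought that a transfer between two oxygens should be cheap, so that H6 would move to O8 ahead of the carbon-bound hydrogen. The forecaster argued that this shift would polarise both carbon-oxygen units and that only then would H1 become mobile as a hydride. The passage of H1 from C1 to C2 was expected to make up the barrier proper, and the forecaster judged that such a shift between carbons should be costly. It expected the overall change to cost some energy, and it guessed a transition state in the middle of the path. From the proton moving ahead of the hydride the forecaster concluded that the path would run in two stages.

Two conventions are needed for following the path: what follows is electronic energy at B3LYP-D3(BJ)/def2-SVP in the gas phase wherever nothing else is named, with each barrier counted from the minimum at the reactant end of the path, and by bond order is meant the Wiberg bond order in the IAO basis. The place to look near the reactant end is the pair of oxygens with H6 between them, and beside it the carbon-bound H1: at 25% of the stretch of the path in which the bonds change the electronic energy at B3LYP-D3(BJ)/def2-SVP in the gas phase is 29.8 kcal/mol above the minimum at the reactant end of the path, with C2-H1 at 1.84 Å (bond order 0.06), O8-H6 at 1.45 Å (0.20), C1-H1 at 1.16 Å (0.84), O6-H6 at 1.02 Å (0.67). Where does the summit lie? In the calculation, the transition state comes at 49% of the stretch of the path in which the bonds change. On its position, the blind forecast that the transition state would be central holds: judged by how far the bond changes have come, the transition state is central. The top of the profile corresponds to a barrier in electronic energy above the minimum at the reactant end of the path at B3LYP-D3(BJ)/def2-SVP in the gas phase that comes to 53.3 kcal/mol. A single-point energy on the same geometries yields a barrier in electronic energy above the minimum at the reactant end of the path at ωB97M-V/def2-TZVP//B3LYP-D3(BJ)/def2-SVP in the gas phase that comes to 55.5 kcal/mol. As to the height, the blind forecast of 42.0 kcal/mol for the barrier in electronic energy above the minimum at the reactant end of the path at B3LYP-D3(BJ)/def2-SVP in the gas phase lies 11.3 kcal/mol under the calculated value.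

Next comes the question of how the four bonds to hydrogen share the path. For the hydrogen that travels between the carbons, along the path C1-H1 and C2-H1 change together. For the proton set against the hydride: the blind forecast that O8-H6 would change before C2-H1 along the path has the numbers leaning in its favour: near the reactant end they put O8-H6 ahead, though not by enough on every measure for a firm call. The forecast that the path would run in two stages does not hold: along the path the bonds change in one stage. What remains is the product end, where the four distances around H1 and H6 are the thing to inspect: at 99% of the stretch of the path in which the bonds change the electronic energy at B3LYP-D3(BJ)/def2-SVP in the gas phase is 23.2 kcal/mol above the minimum at the reactant end of the path, with C2-H1 at 1.13 Å (bond order 0.86), O8-H6 at 0.98 Å (0.77), C1-H1 at 1.95 Å (0.04), O6-H6 at 1.71 Å (0.09).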